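Here is my step, `C(C([N+]([O-])=O)(CCC)CCC)C/[CH:11]=[N:3]/c1ccc(cc1)F.[C:7](=O)([OH:2])[C@@H]1CCC[N:10]1/[CH:6]=[CH:5]/C>>[CH:6](/[C@H:5]([C@@H:11](CCC([N+](=O)[O-])(CCC)CCC)[NH:3]c1ccc(F)cc1)C)=[N+:10]1\CCC[C@H]1[C:7](=O)[O-:2]`: how high is its barrier, and where does H2 sit at the saddle point?

Seeing these structures, the forecaster pictured the acid protonating the imine while the enamine pushed electron density from N10 through C6 to C5.

The change drawn is an addition of a proline enamine to an imine.

Let us read the drawing together before we go on. In the reactants, C11 and N3 are joined by a double bond, and H2 sits on O2 of the carboxylic acid group. Three bonds form or break: C11-C5 forms, N3-H2 forms and H2-O2 breaks. In the product, C6-C5 has dropped to a single bond, and so has C11-N3. N10-C6 has risen to a double bond, which leaves a positive formal charge on N10 and a negative one on O2. The nitro group, the two propyl groups and the fluorine on the ring stay as they are drawn.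

Now you can follow the reasoning about your proton. The forecaster judged that the fluorophenyl group on N3 would lower the basicity of that nitrogen slightly. It reasoned that N3 would be a much better proton acceptor than the carboxylate oxygen once negative charge built up on it. The forecaster concluded that H2 should sit closer to N3 than to O2 in the transition state. It expected H2-O2 to be substantially broken and N3-H2 to be nearly formed. It expected some sharing of H2 to remain because the carboxylate would be poorly stabilised in the gas phase and would hold on to the proton.

For your other question, the forecaster reasoned that the two partners would gain a strong contact between the acid and N3. It thought that this gain should offset much of the cost of forming the carbon-carbon bond and of separating charge in the gas phase.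

Now let us turn to the calculation.

The neural network potential OrbMol v2 supplied both geometries and energies.

Gas-phase electronic energy is meant, counted from the separate molecules.

Your step has a barrier of 4.0 kcal/mol. The path started from one initial conformer.

The blind forecast of 4.0 kcal/mol for the barrier was right to the printed digit.

Next comes a -13.5 kcal/mol reaction energy between the separated, relaxed molecules of the two sides.

Now look at the geometry, beginning with the new carbon-carbon bond. Two pictures frame it: C11-C5 at 2.24 Å in the transition state and C11-C5 at 1.58 Å at the product end.

Wiberg bond orders come from GFN2-xTB.

The atoms from C11 to N10 carry C11-C5 with a bond order of 0.31 in the transition state, C6-C5 with a bond order of 1.47 and N10-C6 with a bond order of 1.35. The imine and the acid group carry C11-N3 with a bond order of 1.42 and O2-C7 with a bond order of 1.43.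

That brings us to H2, on the nitrogen side. The bond there carries N3-H2 with a bond order of 0.80. The product has an N3-H2 separation of 1.02 Å at the product end of the path, and the saddle point has N3-H2 of length 1.05 Å in the transition state.

The forecast of 1.12 Å for N3-H2 ended up 0.07 Å too long.

On the oxygen side, the saddle point has H2-O2 with a bond order of 0.09. The reactant has H2-O2 at 1.00 Å at the reactant end of the path, and the saddle point has H2-O2 at 1.67 Å in the transition state.

Concerning this distance to O2, the guess of 1.40 Å for H2-O2 was 0.27 Å too short. The potential approximates ωB97M-V in def2-TZVPD. To agree with DFT on steps of this kind, the energy of the saddle point was lowered by three tenths of a kcal/mol. The electronic energies contain no zero-point energy, while a hydrogen moves in this step.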